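Which bonds change in this step, and what margin belongs on its barrier for a further step of the same class?

Begin with the groups on the reacting atoms in `COc1cccc(/[CH:5]=[CH:4]/[CH2:7][S:2][C:3]#[N:9])c1>>COc1cccc([C@@H:5]([CH:4]=[CH2:7])[N:9]=[C:3]=[S:2])c1`. As drawn, from left to right, this step is a [3,3]-sigmatropic rearrangement of an allylic cyanate or thiocyanate to an isocyanate or isothiocyanate.

On the left, C7 is a methylene carbon that carries the sulfur S2 of a thiocyanate group, in which S2 is bonded to C3 and C3 is triple-bonded to N9. C7 is also bonded to C4, and C4 is joined to C5 by a trans double bond. C5 carries one hydrogen and a benzene ring with a methoxy group meta to that attachment. On the right, C5 is a stereocentre with four different partners: hydrogen, the methoxy-substituted ring, N9 and the vinyl group made of C4 and C7. N9, C3 and S2 form an isothiocyanate group. One bond forms, N9-C5, and one breaks, S2-C7. C3-S2 rises to a double bond, and C7-C4 rises to a double bond. C4-C5 drops to a single bond, and N9-C3 drops to a double bond.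

The barriers told here are electronic energies, all at B3LYP-D3(BJ)/def2-SVP; a solvent model enters by single points alone, on the geometries optimised in the gas phase; the zero of every barrier is the reactant at its lowest located minimum. For this step a barrier of 17.6 kcal/mol in a conductor-like polarizable continuum model of acetonitrile stands beside one of 16.8 kcal/mol in the SMD (solvation model based on density) continuum model of acetonitrile; that makes a shift of -0.8 kcal/mol. With 384 steps of this class counted, the median shift of the barrier is -0.7 kcal/mol; eight of ten lie between -1.3 kcal/mol and -0.3 kcal/mol; this step is one of the counted; it lies within that span. As for a further step of this class, the barrier in the conductor-like model of acetonitrile less 0.7 kcal/mol serves as the estimate of the one in the SMD model of acetonitrile, the margin being 0.6 kcal/mol, the farthest that the span runs from its median; what the margin covers is the shift's spread among the counted steps, not a model's error; the margin of this class is larger than half of its median shift (0.6 kcal/mol against 0.7 kcal/mol): in eight of ten counted steps the barrier shifts the same way, by -1.3 kcal/mol at one end and -0.3 kcal/mol at the other. Worked through for this step, 17.6 kcal/mol less 0.7 kcal/mol equals 16.9 kcal/mol, and the calculation in the SMD model of acetonitrile has 16.8 kcal/mol, so that 0.1 kcal/mol lies between the two, inside the margin; the barrier in the conductor-like model of acetonitrile, left as it is, lies 0.8 kcal/mol from the value computed in the SMD model of acetonitrile. On the same geometries the more reliable ωB97M-V/def2-TZVP puts this step's gas-phase barrier 8.5 kcal/mol higher than B3LYP-D3(BJ)/def2-SVP does.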